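Two bonds have to be made in `CO[c:3]1o[cH:9][cH:6][cH:8]1.Fc1cccc([CH:2]=[O:1])c1>>CO[C@@:3]12O[C@@H:9]([CH:6]=[CH:8]1)[O:1][C@@H:2]2c1cccc(F)c1`: C3-C2 and C9-O1. Does any bond go completely? None does, as drawn; what you lose are double bonds. Read the structures with me. In `CO[c:3]1[cH:8][cH:6][cH:9]o1`, C3 carries the methoxy group, and C3 and C9 are the two ring carbons bonded to the ring oxygen. In `[O:1]=[CH:2]c1cccc(F)c1`, C2 is the aldehyde carbon, double-bonded to O1 and attached to the fluorinated benzene ring. What happens to the other bonds? C2-O1 drops to a single bond. C3-C8 drops to a single bond, and so does C6-C9. C8-C6 rises to a double bond. The ring oxygen remains bonded to both C3 and C9, and it ends up as a bridge between them.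

As drawn, from left to right, this step is a hetero-Diels-Alder reaction of a diene with a heterodienophile.

At the transition state the reacting atoms form a ring of six atoms, and this is the exo path. So how high is that transition state? From where do you count? And what becomes of the number when you change the level?

Start with a convention: here the level is ωB97M-V/def2-TZVP//B3LYP-D3(BJ)/def2-SVP in the gas phase, energies are told in electronic energy and a barrier is measured from the separated molecules, save where something else is named. The calculation gives the saddle point a 25.0 kcal/mol barrier in electronic energy above the separated molecules at ωB97M-V/def2-TZVP//B3LYP-D3(BJ)/def2-SVP in the gas phase.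

Where did that count start? Two separate molecules are one zero. Take a second zero, and the same saddle point has a 29.6 kcal/mol barrier in electronic energy above the complex of the two partners at ωB97M-V/def2-TZVP//B3LYP-D3(BJ)/def2-SVP in the gas phase.

How far apart do the two zeros lie on the level that optimised the geometries? Counted from the complex of the two partners the barrier in electronic energy at B3LYP-D3(BJ)/def2-SVP in the gas phase is 7.4 kcal/mol higher than counted from the separated molecules. One caution: in a basis of this size each partner borrows the other's basis functions once the two are close, which lowers the complex and the transition state by a few kcal/mol against the separated molecules (basis-set superposition).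

Now keep the geometries and change the level. What do you get? On the geometries optimised at B3LYP-D3(BJ)/def2-SVP, the saddle point's and those of the minima on both sides, the barrier in electronic energy above the separated molecules in the gas phase comes to 23.4 kcal/mol at B3LYP-D3(BJ)/def2-SVP, 31.8 kcal/mol at B3LYP/6-31G(d), 22.1 kcal/mol at B3LYP-D3(BJ)/6-31G(d), 26.6 kcal/mol at ωB97X-D/6-311+G(d,p) and 25.0 kcal/mol at ωB97M-V/def2-TZVP.

What does each change do, set against the level of the geometries? Take them one at a time. In electronic energy in the gas phase, the change from B3LYP-D3(BJ)/def2-SVP to B3LYP/6-31G(d)//B3LYP-D3(BJ)/def2-SVP raises the barrier, counted from the separated molecules, by 8.4 kcal/mol. Next, in electronic energy in the gas phase, the change from B3LYP-D3(BJ)/def2-SVP to B3LYP-D3(BJ)/6-31G(d)//B3LYP-D3(BJ)/def2-SVP lowers the barrier, counted from the separated molecules, by 1.3 kcal/mol. And for the third change, in electronic energy in the gas phase, the change from B3LYP-D3(BJ)/def2-SVP to ωB97X-D/6-311+G(d,p)//B3LYP-D3(BJ)/def2-SVP raises the barrier, counted from the separated molecules, by 3.2 kcal/mol.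

And where does the step lead? Two numbers close the case. The step has a 15.1 kcal/mol reaction energy in electronic energy between the minima at the two ends of the path at B3LYP-D3(BJ)/def2-SVP in the gas phase. The step shows a 7.0 kcal/mol reaction energy in electronic energy between the minima at the two ends of the path at ωB97M-V/def2-TZVP//B3LYP-D3(BJ)/def2-SVP in the gas phase.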